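`N#C[C:6]#[C:4][CH2:8][B:7]1OCCO1.CC[CH:1]=[O:9]`

Six atoms form the ring in which the bonds change: C6, C4, C8, B7, O9 and C1. They come from two molecules, and the reaction as drawn is `N#C[C:6]#[C:4][CH2:8][B:7]1OCCO1.CC[CH:1]=[O:9]>>CC[C@H:1]([C:6](C#N)=[C:4]=[CH2:8])[O:9][B:7]1OCCO1`. As drawn, from left to right, this step is a propargylboration of an aldehyde, in which the far end of the triple bond takes the carbonyl carbon over a ring of six.

Trust only what the drawing shows. In one molecule, C6 carries the cyano group and is joined to C4 by the triple bond. C4 is joined to the methylene carbon C8, and C8 is joined to B7, the boron of a five-membered ring that holds two oxygens and two carbons. In the other molecule, C1 is the carbonyl carbon, bearing an ethyl group, and O9 is its oxygen. Two bonds form, C6-C1 and B7-O9, and one breaks, C8-B7. As drawn, O9-C1 is double on the left of the arrow and single on the right, C6-C4 is triple and then double, and C4-C8 is single and then double. The new bond to C1 goes to C6, the carbon that bears the cyano group, and the boron ends up on oxygen with its own ring intact.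

Energies and the sequence of these bonds lie outside the drawing. Pin down first what each number means: unless the sentence names something else, read every energy as electronic energy at B3LYP-D3(BJ)/def2-SVP in the gas phase and every barrier as measured from the complex of the two partners. Likewise, bond orders are Wiberg bond orders in the IAO basis and charges are IAO charges.

What lengths do C6-C1, B7-O9 and C8-B7 have near the opening of the stretch? The point at 1% of the stretch of the path in which the bonds change has an electronic energy at B3LYP-D3(BJ)/def2-SVP in the gas phase of 4.1 kcal/mol above the complex of the two partners, with 3.19 Å for C6-C1 (bond order 0.00), 2.15 Å for B7-O9 (0.20), 1.60 Å for C8-B7 (0.89).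

Where does the transition state lie? The transition state comes at 68% of the stretch of the path in which the bonds change. And how high is it? The calculation gives a 14.2 kcal/mol barrier above the complex of the two partners, in electronic energy at B3LYP-D3(BJ)/def2-SVP in the gas phase. Beside it stands a 16.6 kcal/mol barrier above the complex of the two partners, in electronic energy at ωB97M-V/def2-TZVP//B3LYP-D3(BJ)/def2-SVP in the gas phase. Is that saddle point early, central or late? Early or late is judged here by the bond orders: on average the three forming and breaking bonds have come 46% of their way at the transition state (early under 40%, late over 60%), which makes it central; the place on the way, in per cent of the stretch, is a second measure.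

Do B7-O9, C6-C1 and C8-B7 change together or one after the other? Along the path B7-O9 changes before C6-C1, and along the path B7-O9 changes before C8-B7. How do C8-B7 and C6-C1 go against each other along the path? Along the path C8-B7 and C6-C1 change together. In the calculation, the path runs in one stage. At which place in the stretch does each of the three bonds reach its midway mark? B7-O9 is half changed at 47% of the stretch of the path in which the bonds change, C6-C1 is half changed at 76% of that stretch, and C8-B7 is half changed at 73% of that stretch. And which has come further at the transition state, B7-O9 or each of the other two? At the transition state, C6-C1 is less advanced than B7-O9, and B7-O9 is further along than C8-B7 at the transition state.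

What has become of C6-C1 and C8-B7 a little past the saddle point? The point at 74% of the stretch of the path in which the bonds change has an electronic energy at B3LYP-D3(BJ)/def2-SVP in the gas phase of 12.9 kcal/mol above the complex of the two partners, with 2.07 Å for C6-C1 (bond order 0.43), 1.46 Å for B7-O9 (0.86), 1.94 Å for C8-B7 (0.43).

From the point at 74% of that stretch the energy has 42.2 kcal/mol yet to fall to the minimum at the product end of the path. For the step as drawn, the calculation finds a reaction energy that comes to -29.3 kcal/mol between the minima at the two ends of the path, in electronic energy at B3LYP-D3(BJ)/def2-SVP in the gas phase.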